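`C[SiH:3](C)[CH2:2]/[CH:8]=[CH:1]/c1ccc([N+](=O)[O-])cc1`

What stays the same in both reactions? A silicon atom, Si3, bearing two methyl groups and one hydrogen, sits on the methylene carbon C2; C2 is joined to C8, and C8 is double-bonded to C1. The 4-nitrophenyl reaction, with its reacting atoms labelled, runs `C[SiH:3](C)[CH2:2]/[CH:8]=[CH:1]/c1ccc([N+](=O)[O-])cc1>>C[SiH:3](C)[C@@H:1](c1ccc([N+](=O)[O-])cc1)[CH:8]=[CH2:2]`. Read from left to right, Si3-C1 forms, Si3-C2 breaks, C2-C8 rises to a double bond and C8-C1 drops to a single bond. The silicon ends at the other end of the three-carbon chain, and the same bond changes belong to the second reaction, which starts from `CC(C)C/C=C/C[SiH](C)C`.

What is changed is the group on C1: 4-nitrophenyl in one member, isobutyl in the other. That group sits on an atom that gains a bond, at the very place where the silicon arrives, and C1 itself is two bonds from C2, the carbon the silicon leaves. A careful reader wants two things settled before saying anything about that group. Does the swap on C1 change the barrier at all? And what does the transition state of each member look like?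

Energies have to come in for the barrier, and the level is ωB97M-V/def2-TZVP//B3LYP-D3(BJ)/def2-SVP in the gas phase and the energies are given in electronic energy, unless something else is named; a barrier is counted from the reactant at its lowest located minimum. In the calculation, going from the isobutyl member to the 4-nitrophenyl member lowers the barrier in electronic energy above the reactant at its lowest located minimum at ωB97M-V/def2-TZVP//B3LYP-D3(BJ)/def2-SVP in the gas phase by 2.6 kcal/mol, from 48.9 kcal/mol to 46.3 kcal/mol.

That is one number for each member, and the atoms still have to be looked at. For the atoms, bond orders are Wiberg bond orders in the IAO basis and charges are IAO charges, at B3LYP-D3(BJ)/def2-SVP. The varied group stands on C1, the carbon that receives the silicon. How far has Si3-C1 come, set against Si3-C2, the bond at the opposite end of the chain? At the transition state of the 4-nitrophenyl member, Si3-C2 is further along than Si3-C1, and at the transition state of the isobutyl member, Si3-C2 is further along than Si3-C1. Where on the path does each saddle point stand? The transition state is central in both members. A sceptic then checks the silicon and the carbon it arrives at, and the two members are about the same in the mean share of their change in bond order that the two forming and breaking bonds have made, the charge on Si3 and the charge on C1, all at the transition state.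

How evenly do the bonds change in each member? The synchronicity at the transition state of the isobutyl member, 0.55, is larger than that at the transition state of the 4-nitrophenyl member, 0.45. Where does each step end, measured against its start? The reaction energy in electronic energy between the separate, relaxed molecules of the two sides at ωB97M-V/def2-TZVP//B3LYP-D3(BJ)/def2-SVP in the gas phase for the isobutyl member, 2.6 kcal/mol, and that for the 4-nitrophenyl member, 3.5 kcal/mol, are about the same. One check on the barriers themselves remains: in the calculation, the barrier in electronic energy above the reactant at its lowest located minimum at B3LYP-D3(BJ)/def2-SVP in the gas phase for the isobutyl member, 51.3 kcal/mol, is higher than that for the 4-nitrophenyl member, 45.6 kcal/mol.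

That leaves C2, the carbon the silicon departs from, at the end of the chain away from the varied group. What charge does it carry at each transition state? The charge on C2 at the transition state of the 4-nitrophenyl member, -0.39 e, is more positive than that at the transition state of the isobutyl member, -0.48 e. Does the charge on C2 go along with the barrier in this pair? In this pair the lower barrier in electronic energy above the reactant at its lowest located minimum at ωB97M-V/def2-TZVP//B3LYP-D3(BJ)/def2-SVP in the gas phase goes with the less negative charge on C2 at the transition state.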